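A: Read the two reactants as drawn. The hydroxy member is `C/[CH:7]=[C:9](/O)[N:5](N)[C:1](=O)O`, the amino member is `C/[CH:7]=[C:9](/O)[N:5](N)[C:1](N)=O`. In each, C1 is a carbonyl carbon bonded to N5. N5 also bears an amino group and is bonded to C9. C9 carries a hydroxy group and is double-bonded to C7, which has a methyl group.

B: And the one group that varies?

A: It sits on C1 itself, an atom that gives up one bond and takes on another. The whole step for the hydroxy member is `C/[CH:7]=[C:9](/O)[N:5](N)[C:1](=O)O>>C[C@@H:7]([C:1](=O)O)/[C:9](O)=[N:5]\N`. C1-C7 forms and N5-C1 breaks. N5-C9 rises to a double bond and C9-C7 drops to a single bond. The four reacting atoms make a ring of four at the saddle point.

B: What would one expect from the structures alone?

A: The forecaster reasoned that the amino group would feed electron density into the carbonyl group on C1 more strongly than the hydroxy group would. It reasoned that C1 in the amino member should then be a poorer partner for the incoming C7. The forecaster argued also that the amino reactant would have more delocalisation to give up when its bond to N5 goes. Both arguments should point to an easier step for the hydroxy member. The forecaster thought the gap would be kept down by both groups being donors of one general kind.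

B: Then the energies need a convention.

A: Here it is: what follows is electronic energy at B3LYP-D3/TZVP in the gas phase wherever nothing else is named, with each barrier counted from the reactant as the data set optimised it on its own. The energies are the RGD1 data set's own, at B3LYP-D3/TZVP; the set assigned each saddle point to its reaction with a trained classifier and reports no path followed from any of them at a DFT level; bond orders and charges are ours, at B3LYP-D3(BJ)/def2-SVP on the data set's geometries.

B: How do the two barriers compare?

A: The calculation gives this much: the barrier in electronic energy at B3LYP-D3/TZVP in the gas phase (above the reactant as the data set optimised it on its own) of the hydroxy member lies 5.8 kcal/mol below that of the amino member. On which member it is: the blind forecast that the hydroxy member would have the lower barrier holds: the barrier in electronic energy at B3LYP-D3/TZVP in the gas phase (above the reactant as the data set optimised it on its own) for the hydroxy member, 44.9 kcal/mol, is lower than that for the amino member, 50.7 kcal/mol. On the size of the gap: the blind forecast of 2.5 kcal/mol for the gap by which the hydroxy member would lie below the other, both barriers taken in electronic energy at B3LYP-D3/TZVP in the gas phase (above the reactant as the data set optimised it on its own), came out 3.3 kcal/mol too small.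

B: Now the two saddle points. What do bond orders and charges mean here?

A: For both quantities, the charges are IAO charges and the bond orders are of Wiberg's kind, in the IAO basis, at B3LYP-D3(BJ)/def2-SVP on the data set's geometries. The varied group stands on C1. The bond to ask about next is N5-C1, and the calculation finds that the share of its change in bond order that N5-C1 has made at the transition state of the hydroxy member, 27%, is smaller than that at the transition state of the amino member, 33%.

B: And the charge on the carbon that bears the group?

A: On that atom the calculation finds that the charge on C1 at the transition state of the hydroxy member, 0.52 e, is more positive than that at the transition state of the amino member, 0.45 e. For its neighbour, the charge on N5 at the transition state of the hydroxy member, -0.08 e, is more positive than that at the transition state of the amino member, -0.11 e.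

B: What about the other bond to C1?

A: There the calculation finds that the two members are about the same in the share of its change in bond order that C1-C7 has made and the charge on C7, all at the transition state. On the position of the saddle point, the transition state is early in both members.

B: And the two product sides?

A: For the reaction energies the calculation finds that the reaction energy in electronic energy at B3LYP-D3/TZVP in the gas phase (between the molecules of the two sides, each as the data set optimised it on its own) for the hydroxy member, -10.7 kcal/mol, is higher than that for the amino member, -12.2 kcal/mol.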